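Question: what does the step `[CH2:9]=[NH+:6][CH2-:8].CCO[C:3]#[CH:7]>>CCO[C:3]1=[CH:7][CH2:9][NH:6][CH2:8]1` do to its labelled atoms, and how does it stand in its class? In `[CH2:9]=[NH+:6][CH2-:8]`, the carbon ends C8 and C9 each carry two hydrogens, and N6 between them carries one hydrogen and the plus charge; the minus charge sits on C8, and C9-N6 is drawn as a double bond. In `CCO[C:3]#[CH:7]`, the ethoxy group sits on C3 through its oxygen, and C7 at the other end of the triple bond carries one hydrogen. As drawn, from left to right, this step is a 1,3-dipolar cycloaddition of an azomethine ylide to an alkyne. The product `CCO[C:3]1=[CH:7][CH2:9][NH:6][CH2:8]1` is one molecule with a ring of five atoms: C3, C7, C9, N6 and C8. Two bonds form: C9-C7 joins the methylene end C9 to the hydrogen-bearing alkyne carbon, and C8-C3 joins C8 to the carbon with the ethoxy group. No bond breaks as drawn. C9-N6 drops to a single bond. C7-C3, a triple bond in the alkyne, is a double bond in the product. N6 and C8 carry no formal charge in the product. All energies are electronic energies in the gas phase; the two levels differ in how the energy is computed, not in the structures: the geometries are those of B3LYP-D3(BJ)/def2-SVP; each reaction energy is taken between the separate, relaxed molecules of the two sides. This step's reaction energy reads -92.3 kcal/mol at B3LYP-D3(BJ)/def2-SVP and -97.6 kcal/mol at ωB97M-V/def2-TZVP: the reaction energy shifts by -5.3 kcal/mol. Within the class, over 482 counted steps, the same change of level shifts the reaction energy by -3.8 kcal/mol in the median, by -5.5 kcal/mol to -1.4 kcal/mol in eight of ten; this step, one of those counted, lies inside that span. Given a further step of the class, the estimate of the reaction energy at ωB97M-V/def2-TZVP is the value at B3LYP-D3(BJ)/def2-SVP less 3.8 kcal/mol, allowing 2.4 kcal/mol, as far as that span reaches from the median; what the margin covers is the shift's spread among the counted steps, not the error of either level. This step by the rule: -92.3 kcal/mol less 3.8 kcal/mol comes to -96.1 kcal/mol; the value computed at ωB97M-V/def2-TZVP is -97.6 kcal/mol, 1.5 kcal/mol away, inside the margin.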